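Question: how high is the barrier for the ring-forming addition of `C=CC(=C)S(C)(=O)=O` to `C=C(Br)C=O`, and what does that number depend on?

Start with the groups on the reacting atoms. In the diene `CS(=O)(=O)[C:6]([CH:2]=[CH2:5])=[CH2:1]`, C6 bears the methylsulfonyl group, while C1 and C5 are methylene ends. In the dienophile `O=C[C:7](Br)=[CH2:9]`, C7 bears both the bromine and the aldehyde group, and C9 is a methylene end. The new bonds are C5-C7 and C1-C9. C5-C2, C6-C1 and C7-C9 each drop to a single bond, and C2-C6 rises to a double bond. The product `CS(=O)(=O)C1=CC[C@@](Br)(C=O)CC1` is a six-membered ring with the sulfonyl group on its remaining double bond. At the transition state the reacting atoms form a ring of six atoms, in the exo arrangement, with the aldehyde carbonyl group s-cis to the reacting C7-C9 double bond.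

The forecaster reasoned that both partners are electron-poor. It reasoned that this pairing should weaken the frontier-orbital match, so the barrier should sit above that of a typical activated case. The forecaster expected a strongly exothermic reaction because two pi bonds become two sigma bonds and a ring closes. It thought that the quaternary centre and the sulfonyl substitution should take a bit away from the energy released.

A convention comes before any energy: unless something else is named, an energy here is an electronic energy at ωB97M-V/def2-TZVP on geometries from B3LYP-D3(BJ)/def2-SVP in the gas phase, and a barrier is counted from the separated molecules. For the climb to the saddle point the calculation gives a barrier of 15.2 kcal/mol in electronic energy above the separated molecules at ωB97M-V/def2-TZVP//B3LYP-D3(BJ)/def2-SVP in the gas phase. The blind forecast of 21.0 kcal/mol for the barrier in electronic energy above the separated molecules at ωB97M-V/def2-TZVP//B3LYP-D3(BJ)/def2-SVP in the gas phase came out 5.8 kcal/mol too high. The overall energy change is a reaction energy in electronic energy between the separate, relaxed molecules of the two sides at ωB97M-V/def2-TZVP//B3LYP-D3(BJ)/def2-SVP in the gas phase that comes to -53.0 kcal/mol. On this second quantity, the blind forecast of -34.0 kcal/mol for the reaction energy in electronic energy between the separate, relaxed molecules of the two sides at ωB97M-V/def2-TZVP//B3LYP-D3(BJ)/def2-SVP in the gas phase came out 19.0 kcal/mol too high.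

Next, the starting point of the count. The two partners form a complex, and from there the same saddle point has a barrier of 19.8 kcal/mol in electronic energy above the complex of the two partners at ωB97M-V/def2-TZVP//B3LYP-D3(BJ)/def2-SVP in the gas phase. At the level of the geometries, counted from the complex of the two partners the barrier in electronic energy at B3LYP-D3(BJ)/def2-SVP in the gas phase is 6.8 kcal/mol higher than counted from the separated molecules. The depth of the complex is no sharp number here: in a double-zeta basis close partners borrow each other's basis functions, and that lowers both the complex and the transition state by a few kcal/mol against the separated molecules.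

Then the level of theory. On the geometries optimised at B3LYP-D3(BJ)/def2-SVP, the saddle point's and those of the minima on both sides, the barrier in electronic energy above the separated molecules in the gas phase comes to 7.5 kcal/mol at B3LYP-D3(BJ)/def2-SVP, 17.5 kcal/mol at B3LYP/6-31G(d), 14.4 kcal/mol at M06-2X/def2-TZVP, 5.8 kcal/mol at PBE0-D3(BJ)/def2-SVP and 15.2 kcal/mol at ωB97M-V/def2-TZVP. Against the geometry's own level, going from B3LYP-D3(BJ)/def2-SVP to B3LYP/6-31G(d)//B3LYP-D3(BJ)/def2-SVP, in electronic energy in the gas phase, raises the barrier, counted from the separated molecules, by 10.0 kcal/mol. Likewise, going from B3LYP-D3(BJ)/def2-SVP to M06-2X/def2-TZVP//B3LYP-D3(BJ)/def2-SVP, in electronic energy in the gas phase, raises the barrier, counted from the separated molecules, by 6.8 kcal/mol. In the remaining case, going from B3LYP-D3(BJ)/def2-SVP to PBE0-D3(BJ)/def2-SVP//B3LYP-D3(BJ)/def2-SVP, in electronic energy in the gas phase, lowers the barrier, counted from the separated molecules, by 1.8 kcal/mol.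

The medium comes at the end. For acetonitrile, going from the gas phase to the SMD (solvation model based on density) continuum model of acetonitrile at B3LYP-D3(BJ)/def2-SVP, in electronic energy, moves the barrier, counted from the separated molecules, by 0.1 kcal/mol, which counts as about the same. For toluene, going from the gas phase to the SMD (solvation model based on density) continuum model of toluene at B3LYP-D3(BJ)/def2-SVP, in electronic energy, moves the barrier, counted from the separated molecules, by 0.1 kcal/mol, which counts as about the same.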